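On this board, what does one carbon pay to exchange one neighbour for another?

Here is the step as drawn: `[C@@H]1(N(CC)CCC1)CNC(=O)c1c(c(cc([c:7]1[O-:8])C)C)OC.Fc1ccc([CH2:1][Br:2])cc1>>[C@H]1(CCCN1CC)CNC(c1c(OC)c(C)cc([c:7]1[O:8][CH2:1]c1ccc(F)cc1)C)=O.[Br-:2]`. What happens here is a substitution of halide by an aryloxide.

Let us read the structures slowly. In the substrate, O8 carries the formal negative charge and sits on the ring carbon C7. The two ring atoms next to C7 carry a methyl group and the amide group. In the fluorobenzyl bromide, C1 is a methylene carbon holding Br2 and the ring, with fluorine opposite C1 on that ring. One bond forms, O8-C1, and one breaks, C1-Br2. In the product, O8 is an ether oxygen between C7 and C1, and Br2 is a bromide ion.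

What do we want to know about the saddle point? We begin with the two contacts at C1: how long are they? The computed structure shows lengths of 2.07 Å for O8-C1 and 2.53 Å for C1-Br2 at the saddle point. Beside that structure we set the two drawn sides, with a C1-Br2 distance of 1.99 Å in the path's first minimum and an O8-C1 distance of 1.45 Å at the path's end.

How much bonding does each contact carry? Before we go on, Wiberg bond orders and charges are from GFN2-xTB. The saddle point carries an O8-C1 bond order of 0.29 at the saddle and a C1-Br2 bond order of 0.44. And what of C7-O8, drawn single on both sides? The computation yields a C7-O8 bond order of 1.26.

Which partner gives charge to the other? The substrate has given up charge at the transition state, and the fluorobenzyl bromide has taken up charge at the transition state.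

Now for the price. Behind geometries and energies stands a neural network potential, OrbMol v2. For the energy, the scale is gas-phase free energy (Grimme's treatment of low modes, 1 atm and 298 K), from the complex of the two partners, save where noted. In the calculation, what C1 pays for this exchange is a 13.3 kcal/mol barrier. The path was followed from a single starting conformer. The potential imitates ωB97M-V with def2-TZVPD.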